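`o1[cH:1][cH:2][cH:4][cH:5]1.C[C:9](C=O)=[CH2:8]`

Six atoms make up the ring in which the bonds change at the transition state: C1, C2, C4 and C5 of the diene `[cH:4]1[cH:2][cH:1]o[cH:5]1`, and C8 and C9 of its alkene partner. C1-C8 and C5-C9 form, C1-C2, C4-C5 and C8-C9 drop to single bonds, and C2-C4 rises to a double bond. In the products, `C[C@:9]1(C=O)[CH2:8][C@H:1]2[CH:2]=[CH:4][C@@H:5]1O2` and `C[C@:9]1(S(C)(=O)=O)[CH2:8][C@H:1]2[CH:2]=[CH:4][C@@H:5]1O2`, C1 and C5 are both joined to the ring oxygen.

The two reactions differ in one group. The formyl member, `[CH2:8]=[C:9](C)C=O`, carries a formyl group on C9, and the methylsulfonyl member, `[CH2:8]=[C:9](C)S(C)(=O)=O`, carries a methylsulfonyl group in the same place; a methyl group stands on C9 in both. C9 is an atom that gains a bond, C5-C9, and C8, the other alkene carbon, carries two hydrogens. What does exchanging the group do to the barrier? And does the exchange reach only the bond that closes at C9, or the one at C8 as well?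

Energies are given in electronic energy at ωB97M-V/def2-TZVP//B3LYP-D3(BJ)/def2-SVP in the gas phase, unless something else is named, and a barrier is counted from the separated molecules. In the calculation, from the formyl member to the methylsulfonyl member the barrier in electronic energy above the separated molecules at ωB97M-V/def2-TZVP//B3LYP-D3(BJ)/def2-SVP in the gas phase goes down by 4.4 kcal/mol, from 21.6 kcal/mol to 17.2 kcal/mol. For comparison, the barrier in electronic energy above the separated molecules at B3LYP-D3(BJ)/def2-SVP in the gas phase for the formyl member, 15.8 kcal/mol, is higher than that for the methylsulfonyl member, 12.0 kcal/mol.

The bond orders are of Wiberg's kind, in the IAO basis, at B3LYP-D3(BJ)/def2-SVP. The group stands on C9. The next bond to ask about is C5-C9. Here the share of its change in bond order that C5-C9 has made at the transition state of the formyl member, 22%, is smaller than that at the transition state of the methylsulfonyl member, 42%. The other new bond, C1-C8, closes at the methylene end of the alkene. For this bond, the share of its change in bond order that C1-C8 has made at the transition state of the methylsulfonyl member, 52%, is smaller than that at the transition state of the formyl member, 62%. Within the formyl member, which of the two has come further? The computed structure answers that C1-C8 is further along than C5-C9 at the transition state of the formyl member.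

How evenly do the two bonds change? The synchronicity at the transition state of the formyl member, 0.52, is smaller than that at the transition state of the methylsulfonyl member, 0.89. As for the overall progress, the two forming bonds have made 42% of their change in bond order on average at the transition state of the formyl member, and the two forming bonds have made 47% of their change in bond order on average at the transition state of the methylsulfonyl member. On the position along the path, the transition state is central in both members.

Where does each step end? The reaction energy in electronic energy between the separate, relaxed molecules of the two sides at ωB97M-V/def2-TZVP//B3LYP-D3(BJ)/def2-SVP in the gas phase for the formyl member, -9.4 kcal/mol, is higher than that for the methylsulfonyl member, -14.1 kcal/mol.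

Does the barrier in this pair go along with how far C5-C9 has come at the transition state?

In this pair the lower barrier in electronic energy above the separated molecules at ωB97M-V/def2-TZVP//B3LYP-D3(BJ)/def2-SVP in the gas phase goes with the larger share of its change in bond order that C5-C9 has made at the transition state.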